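`COC/[CH:2]=[CH:5]/[CH2:6][SiH:8](C)C`

Only the group on C2 differs between the two reactants: methoxymethyl in `COC/[CH:2]=[CH:5]/[CH2:6][SiH:8](C)C` and tert-butyl in `C[SiH:8](C)[CH2:6]/[CH:5]=[CH:2]/C(C)(C)C`. Everything else is shared. A double bond joins C2 and C5, C6 stands next to C5, and C6 carries Si8, a silicon with one hydrogen and two methyl groups. In both members silicon moves from one end of this three-carbon unit to the other, as `COC/[CH:2]=[CH:5]/[CH2:6][SiH:8](C)C>>COC[C@H:2]([CH:5]=[CH2:6])[SiH:8](C)C` shows for the methoxymethyl case. Si8-C2 forms and Si8-C6 breaks. C6-C5 rises to a double bond, and C5-C2 drops to a single bond. The varied group therefore sits directly on a reacting atom, C2, the atom that gains the bond to silicon. What does this one change do to the barrier, and what does the transition state look like in each member?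

Barriers are counted from the reactant at its lowest located minimum; unless something else is named they are given in electronic energy, in the gas phase, at ωB97M-V/def2-TZVP//B3LYP-D3(BJ)/def2-SVP. In the calculation, from the tert-butyl member to the methoxymethyl member the barrier in electronic energy above the reactant at its lowest located minimum at ωB97M-V/def2-TZVP//B3LYP-D3(BJ)/def2-SVP in the gas phase goes down by 1.3 kcal/mol, from 49.9 kcal/mol to 48.6 kcal/mol.

Now the two saddle points, for which charges are IAO charges and bond orders are Wiberg bond orders in the IAO basis, at B3LYP-D3(BJ)/def2-SVP. Where on the path does each one stand? For the pair, the transition state is central in both members. The group stands on C2, and the bond to ask about is the new one at that atom, Si8-C2, set against the breaking bond Si8-C6. Which of the two has come further in each member? In the optimised structures, at the transition state of the methoxymethyl member, Si8-C2 is less advanced than Si8-C6. Likewise, at the transition state of the tert-butyl member, Si8-C2 is less advanced than Si8-C6. Several further measures of the saddle points can be set side by side, and for these the two members are about the same in the mean share of their change in bond order that the two forming and breaking bonds have made, the charge on Si8, the charge on C6 and the synchronicity, all at the transition state. That leaves the atom carrying the varied group, and how much charge sits there. On this atom, the charge on C2 at the transition state of the methoxymethyl member, -0.30 e, is more negative than that at the transition state of the tert-butyl member, -0.27 e.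

Where does the step end? Each product, `[CH2:6]=[CH:5][C@@H:2](COC)[SiH:8](C)C` and `[CH2:6]=[CH:5][C@@H:2]([SiH:8](C)C)C(C)(C)C`, has silicon on C2 and a terminal double bond between C5 and C6. For these two end points, the reaction energy in electronic energy between the separate, relaxed molecules of the two sides at ωB97M-V/def2-TZVP//B3LYP-D3(BJ)/def2-SVP in the gas phase for the tert-butyl member, 4.0 kcal/mol, is higher than that for the methoxymethyl member, 0.8 kcal/mol. One more comparison remains. Read beside the first pair, the barrier in electronic energy above the reactant at its lowest located minimum at B3LYP-D3(BJ)/def2-SVP in the gas phase for the methoxymethyl member, 50.7 kcal/mol, is lower than that for the tert-butyl member, 52.1 kcal/mol.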